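`[CH3:6][OH:7].C1COC([CH:4]=[O:1])O1>>[CH2:6]=[O:7].C1COC([CH2:4][OH:1])O1`

`[CH3:6][OH:7].CCC[CH:4]=[O:1]>>[CH2:6]=[O:7].CCC[CH2:4][OH:1]`

Each of the two reactions drawn here, read from left to right, is an uncatalysed transfer of two hydrogens from an alcohol to a carbonyl group.

In both reactions the hydrogen source is methanol, and the hydrogens end up on the aldehyde group, where C4 is double-bonded to O1. Methanol hands over H6 from its carbon C6 and H7 from its oxygen O7. Two bonds form, H6-C4 and H7-O1, and two break, H6-C6 and O7-H7. C4-O1 drops to a single bond, and C6-O7 rises to a double bond, leaving formaldehyde as one product. The one group that is changed sits directly on C4, a reacting atom. In the 1,3-dioxolan-2-yl member it is a five-membered ring of three carbons and two oxygens, joined to C4 through the ring carbon between the two oxygens, and the other product is the alcohol bearing that ring. In the propyl member it is a straight chain of three carbons, joined through its end carbon, and the other product is butanol.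

Which barrier is the lower is said only for gaps over 1.0 kcal/mol; all barriers here are electronic energies in the gas phase; either member's barrier starts from the separated molecules; no structure is optimised anew for either level: the geometries are those of B3LYP-D3(BJ)/def2-SVP.

At B3LYP/def2-SVP, the 1,3-dioxolan-2-yl member has a barrier of 22.6 kcal/mol and the propyl member one of 26.8 kcal/mol: the 1,3-dioxolan-2-yl member has the lower one, by 4.2 kcal/mol.

At B3LYP-D3(BJ)/def2-SVP the barrier is 19.2 kcal/mol for the 1,3-dioxolan-2-yl member and 23.1 kcal/mol for the propyl member, a gap of 3.9 kcal/mol with the 1,3-dioxolan-2-yl member as the lower.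

Between B3LYP/def2-SVP and B3LYP-D3(BJ)/def2-SVP the two barriers move by -3.4 kcal/mol (the 1,3-dioxolan-2-yl member) and -3.7 kcal/mol (the propyl member); with its sign, as the propyl member's barrier less the 1,3-dioxolan-2-yl member's, the gap reads +4.2 kcal/mol and then +3.9 kcal/mol: a move of 0.3 kcal/mol.

For the 250 pairs counted in this class, which 226 reactions make up, a gap moves by 0.6 kcal/mol in the median where a barrier moves by 5.2 kcal/mol (sizes alone), and by 1.2 kcal/mol or less in eight pairs of ten; the order that is called at B3LYP/def2-SVP, in 144 pairs, stands at B3LYP-D3(BJ)/def2-SVP in 111, is turned round in none and is too close to call in 33; this pair is one of those counted.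

For a further pair of this class, the gap at B3LYP/def2-SVP carries over to B3LYP-D3(BJ)/def2-SVP as it is, within 1.2 kcal/mol in eight cases of ten; the barriers themselves move at least twice as far: 5.2 kcal/mol in the median against 0.6 kcal/mol; none of these numbers says how accurate either level is.

For this pair the gap's move is 0.3 kcal/mol: within the 1.2 kcal/mol of eight in ten; the 1,3-dioxolan-2-yl member has the lower barrier at B3LYP/def2-SVP and at B3LYP-D3(BJ)/def2-SVP alike: the order holds.

How often such an estimate holds was counted on some computed cases of the class; for further cases it may hold less often.

On the same geometries the more reliable ωB97M-V/def2-TZVP gives barriers of 28.2 kcal/mol for the 1,3-dioxolan-2-yl member and 31.4 kcal/mol for the propyl member.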